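The groups to note in this reaction are an ethyl group on the ring nitrogen and a methyl group on the neighbouring ring carbon: `C[CH2:4][N:8]1C[C@H:7]1C>>C[CH-:4][N+:8]1=[C:7](C)C1.[H][H]`. The bonds that change in this step: a hydrogen-hydrogen bond forms, two carbon-hydrogen bonds break and a carbon-nitrogen single bond becomes a double bond; the members of its class, steps that start from one molecule, drawn from two public data sets and recomputed here, share this pattern. The sorting looks at the changing bonds and at which of them share an atom, at nothing beyond in the molecule; the members hold up to 7 non-hydrogen atoms. The starting material is an aziridine, a three-membered ring of one nitrogen and two carbons. N8 is the ring nitrogen, and C4 is the methylene carbon of its ethyl group, bearing a methyl group and two hydrogens, one of them H4. C7 is the ring carbon that bears the methyl group; it also holds H7 and is bonded to the ring's methylene carbon. The two hydrogens that react stand on different carbons, C4 outside the ring and C7 inside it, and N8 is bonded to both of these carbons. C4-H4 breaks and C7-H7 breaks in the same step, and the new bond H4-H7 forms, which makes a free hydrogen molecule the second product. New in the other product is a double bond within the ring, drawn between C7 and the ring nitrogen, and C7 now bears no hydrogen. N8 carries a formal positive charge, and C4, with one hydrogen left, carries a formal negative charge. In this class one molecule passes through the saddle point; level, geometries and harmonic frequencies: B3LYP-D3(BJ)/def2-SVP; an ideal gas, 298.15 K, 1 atm; barriers count from the minimum at the reactant end of the path. To reach a free energy of activation the electronic barrier is corrected for zero-point energy, for thermal enthalpy and, through minus the temperature times its change, for entropy. This step has an electronic barrier of 79.6 kcal/mol; in free energy it stands at 73.3 kcal/mol: a correction of -6.3 kcal/mol. -0.4 kcal/mol is the entropy term by itself: translation and nearly all rotation of the single molecule carry through to the saddle point unchanged. Counted over 40 of the class's steps, the correction has a median of -5.8 kcal/mol; the middle four fifths reach from -6.7 kcal/mol to -4.6 kcal/mol; the step told here lies inside that range. A margin of 1.2 kcal/mol around the electronic barrier less 5.8 kcal/mol took in at least four in five of these steps: keep it for a further step. For this step the median correction gives 73.8 kcal/mol, the computed barrier 73.3 kcal/mol: a gap of 0.5 kcal/mol, inside the margin. B3LYP-D3(BJ)/def2-SVP puts this step's electronic barrier too low: on the same geometries ωB97M-V/def2-TZVP gives 89.1 kcal/mol.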